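Let us put one change on the board: the alkene `CO[C:7](C)=[CH2:3]` carries methoxy on C7, and the alkene `C[C:7](c1ncco1)=[CH2:3]` carries oxazol-2-yl on that same carbon. Nothing else differs. Both meet `CC(C)/[CH:4]=[S+:1]/[O-:5]`, and for the methoxy member we draw the step as `CC(C)/[CH:4]=[S+:1]/[O-:5].CO[C:7](C)=[CH2:3]>>CO[C@@:7]1(C)[C@@H:4](C(C)C)[S:1][O:5][CH2:3]1`. Reading the drawing, we see C4-C7 and O5-C3 as the two new bonds, and the product ring has five atoms. C7-C3 drops to a single bond, and C4-S1 drops to a single bond as well. The changed group stands right on C7, an atom that gains a bond.

That leaves us some open questions. How high is the barrier in each member? What charge do we find on the two alkene carbons once the bonds are forming? How evenly do the two new bonds come on? And where does each step end?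

What follows is electronic energy at ωB97M-V/def2-TZVP on geometries from B3LYP-D3(BJ)/def2-SVP in the gas phase, with each barrier counted from the separated molecules, wherever nothing else is named. Now the barrier itself: going from the methoxy member to the oxazol-2-yl member lowers the barrier in electronic energy above the separated molecules at ωB97M-V/def2-TZVP//B3LYP-D3(BJ)/def2-SVP in the gas phase by 10.7 kcal/mol, from 29.1 kcal/mol to 18.4 kcal/mol.

Next we stand at each transition state. By bond order is meant the Wiberg bond order in the IAO basis, by charge the IAO charge, at B3LYP-D3(BJ)/def2-SVP. We begin with the overall view: the transition state is early in both members, and the two members are about the same in the mean share of their change in bond order that the two forming bonds have made and the charge on C4, all at the transition state.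

Let us spend our time on what differs, starting on the carbon that carries the group. There, the charge on C7 at the transition state of the methoxy member, 0.17 e, is more positive than that at the transition state of the oxazol-2-yl member, -0.06 e. Now we walk to the other alkene carbon, the one that meets O5 in the new bond O5-C3. Here the charge on C3 at the transition state of the methoxy member, -0.24 e, is more negative than that at the transition state of the oxazol-2-yl member, -0.15 e. O5 is the atom at the other end of that bond, and the charge on O5 at the transition state of the oxazol-2-yl member, -0.65 e, is more positive than that at the transition state of the methoxy member, -0.69 e.

How evenly do the two new bonds change at the saddle point? The synchronicity at the transition state of the oxazol-2-yl member, 0.80, is smaller than that at the transition state of the methoxy member, 0.98. We turn to the end of the step, the closed ring: the reaction energy in electronic energy between the separate, relaxed molecules of the two sides at ωB97M-V/def2-TZVP//B3LYP-D3(BJ)/def2-SVP in the gas phase for the oxazol-2-yl member, -30.8 kcal/mol, is lower than that for the methoxy member, -26.5 kcal/mol.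

Back to the barrier for a moment, on the geometries alone: the barrier in electronic energy above the separated molecules at B3LYP-D3(BJ)/def2-SVP in the gas phase for the methoxy member, 16.4 kcal/mol, is higher than that for the oxazol-2-yl member, 6.4 kcal/mol.

Does the charge on C3 at the transition state go along with the barrier in this pair?

In this pair the lower barrier in electronic energy above the separated molecules at ωB97M-V/def2-TZVP//B3LYP-D3(BJ)/def2-SVP in the gas phase goes with the less negative charge on C3 at the transition state.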